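I start from the drawing: `[CH:5]#[N+:4][CH2-:9].c1cc([C:6]#[CH:7])co1>>c1cc([C:6]2=[CH:7][CH2:9][N:4]=[CH:5]2)co1`. Two bonds have to be made: C5-C6 and C9-C7. Nothing has to be broken outright. C6-C7 and N4-C5 each drop to a double bond: triple on the left, double on the right. The three-atom chain C5, N4, C9 brings its two carbon ends to the triple bond. C5 closes onto C6. C9 closes onto C7. The product carries a new five-membered ring with one nitrogen in it. The oxygen ring on C6 stays as drawn. The step drawn here, read from left to right, is a 1,3-dipolar cycloaddition of a nitrile ylide to an alkyne.

Now I fix the structures. The saddle point and the minima on both sides were optimised at B3LYP-D3(BJ)/def2-SVP. Every other level I take up is a single point on those structures. What is open? How high is the barrier at each level? What is the reaction energy at each level? How far does each level stand from the level of the geometry? Energies are given in electronic energy at B3LYP-D3(BJ)/def2-SVP in the gas phase, unless something else is named, and a barrier is counted from the separated molecules.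

I begin with the barrier at the level of the geometry. The calculation has a 7.4 kcal/mol barrier at B3LYP-D3(BJ)/def2-SVP in the gas phase, in electronic energy, above the separated molecules. I go on one functional after another, and one basis set after another. The first single point gives a 12.6 kcal/mol barrier at B3LYP/def2-SVP//B3LYP-D3(BJ)/def2-SVP in the gas phase, in electronic energy, above the separated molecules. The next functional comes with two basis sets, and the first of them gives an 8.8 kcal/mol barrier at M06-2X/6-311+G(d,p)//B3LYP-D3(BJ)/def2-SVP in the gas phase, in electronic energy, above the separated molecules. Its second basis set gives a 10.0 kcal/mol barrier at M06-2X/def2-TZVP//B3LYP-D3(BJ)/def2-SVP in the gas phase, in electronic energy, above the separated molecules. I move to the next name and find a 9.6 kcal/mol barrier at ωB97M-V/def2-TZVP//B3LYP-D3(BJ)/def2-SVP in the gas phase, in electronic energy, above the separated molecules. The last of the barriers is a 9.6 kcal/mol barrier at ωB97X-D/def2-SVP//B3LYP-D3(BJ)/def2-SVP in the gas phase, in electronic energy, above the separated molecules.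

Now the reaction energies, in the same order. I begin again with the level of the geometry, which has a reaction energy of -92.5 kcal/mol at B3LYP-D3(BJ)/def2-SVP in the gas phase, in electronic energy, between the separate, relaxed molecules of the two sides. The first single point has a reaction energy of -87.0 kcal/mol at B3LYP/def2-SVP//B3LYP-D3(BJ)/def2-SVP in the gas phase, in electronic energy, between the separate, relaxed molecules of the two sides. Then I find a reaction energy of -93.0 kcal/mol at M06-2X/6-311+G(d,p)//B3LYP-D3(BJ)/def2-SVP in the gas phase, in electronic energy, between the separate, relaxed molecules of the two sides. Its partner with the other basis set has a reaction energy of -91.2 kcal/mol at M06-2X/def2-TZVP//B3LYP-D3(BJ)/def2-SVP in the gas phase, in electronic energy, between the separate, relaxed molecules of the two sides. Next stands a reaction energy of -95.4 kcal/mol at ωB97M-V/def2-TZVP//B3LYP-D3(BJ)/def2-SVP in the gas phase, in electronic energy, between the separate, relaxed molecules of the two sides. The last entry is a reaction energy of -100.0 kcal/mol at ωB97X-D/def2-SVP//B3LYP-D3(BJ)/def2-SVP in the gas phase, in electronic energy, between the separate, relaxed molecules of the two sides.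

That leaves the shifts of the barrier, each one taken against the level of the geometry. I keep the order. From B3LYP-D3(BJ)/def2-SVP to B3LYP/def2-SVP//B3LYP-D3(BJ)/def2-SVP the barrier, counted from the separated molecules, rises by 5.2 kcal/mol; both barriers are in electronic energy in the gas phase. I take the two basis sets of the next functional in turn. From B3LYP-D3(BJ)/def2-SVP to M06-2X/6-311+G(d,p)//B3LYP-D3(BJ)/def2-SVP the barrier, counted from the separated molecules, rises by 1.4 kcal/mol; both barriers are in electronic energy in the gas phase. From B3LYP-D3(BJ)/def2-SVP to M06-2X/def2-TZVP//B3LYP-D3(BJ)/def2-SVP the barrier, counted from the separated molecules, rises by 2.6 kcal/mol; both barriers are in electronic energy in the gas phase. Two levels remain for me. From B3LYP-D3(BJ)/def2-SVP to ωB97M-V/def2-TZVP//B3LYP-D3(BJ)/def2-SVP the barrier, counted from the separated molecules, rises by 2.2 kcal/mol; both barriers are in electronic energy in the gas phase. The last one closes my round: from B3LYP-D3(BJ)/def2-SVP to ωB97X-D/def2-SVP//B3LYP-D3(BJ)/def2-SVP the barrier, counted from the separated molecules, rises by 2.2 kcal/mol; both barriers are in electronic energy in the gas phase.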